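I start with what is drawn. One reactant is `C/[N+:2]([CH2-:5])=[CH:9]/C#N`. N2 carries a positive formal charge and a methyl group. On one side of N2 sits C5, a methylene end with a negative formal charge. On the other side sits C9, drawn with a double bond to N2 and bearing a cyano group and one hydrogen. The three atoms C5, N2 and C9 make up the reacting unit of this molecule.

The other reactant is `C[C:4](C=O)=[CH2:7]`. C7 is a plain methylene end. C4 is its doubly bonded neighbour and carries a methyl group and an aldehyde group.

Now the product, `C[N:2]1[CH2:5][C@:4](C)(C=O)[CH2:7][C@@H:9]1C#N`. I trace its ring: N2, C5, C4, C7, C9, and back to N2. That is a five-membered ring. I compare it with the reactants, bond by bond. C9-C7 forms. C5-C4 forms. C7-C4 drops to a single bond, and so does N2-C9. C4 ends up with four carbon neighbours, and C9 keeps its cyano group next to N2. The calculated saddle point has the exo shape, with the aldehyde's carbonyl group s-trans to the reacting C7-C4 double bond.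

I write down my questions. Where along the path does the transition state lie? How high is the climb to it? How long are the two new bonds there? Do the bond changes come in one stage or in several? How do things stand near the product end?

I need conventions before any number. For the energies, what follows is electronic energy at B3LYP-D3(BJ)/def2-SVP in the gas phase wherever nothing else is named, with each barrier counted from the complex of the two partners. For the bonding, charges are IAO charges and bond orders are Wiberg bond orders in the IAO basis.

I take the question of stages at once. In the calculation, along the path the bonds change in one stage.

Next I go to the top of the profile. There I look at the two gaps, C9 to C7 and C5 to C4, and at the bond order each one carries. 38% into the stretch of the path in which the bonds change, the electronic energy at B3LYP-D3(BJ)/def2-SVP in the gas phase stands at 5.9 kcal/mol above the complex of the two partners; C9-C7 is 2.31 Å long (bond order 0.33), C5-C4 is 2.43 Å long (0.25). This point is the saddle point itself: the transition state comes at 38% of the stretch of the path in which the bonds change. As for its character, judged by how far the bond changes have come, the transition state is early.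

Now the height. The path's own level yields a barrier in electronic energy above the complex of the two partners at B3LYP-D3(BJ)/def2-SVP in the gas phase that comes to 5.9 kcal/mol. A single-point energy on the same geometries gives a barrier in electronic energy above the complex of the two partners at ωB97M-V/def2-TZVP//B3LYP-D3(BJ)/def2-SVP in the gas phase that comes to 7.1 kcal/mol.

I move on past the top. What I want here is the place where each new bond reaches its midpoint. For the bond at the cyano-bearing carbon, C9-C7 is half changed at 50% of the stretch of the path in which the bonds change. For the bond at the carbon with the methyl and aldehyde groups, C5-C4 is half changed at 58% of that stretch.

One stop remains, close to the ring as drawn. I look again at the same two distances, their bond orders, and the energy. 96% into the stretch of the path in which the bonds change, the electronic energy at B3LYP-D3(BJ)/def2-SVP in the gas phase stands at 30.3 kcal/mol below the complex of the two partners; C9-C7 is 1.64 Å long (bond order 0.92), C5-C4 is 1.74 Å long (0.85).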